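In the diene `CO[C:8]([CH:5]=[CH2:1])=[CH2:3]`, a methoxy group sits on C8, the atom that also carries the methylene end C3 and the methine C5. C5 is joined in turn to the second methylene end, C1. C1 and C3 are thus the two open termini of the diene, and only one of them, C3, stands directly on the methoxy-bearing carbon. In the aldehyde `FC[CH:4]=[O:2]`, C4 carries a fluoromethyl group and one hydrogen and is double-bonded to O2.

One of the reactions, as drawn, is `CO[C:8]([CH:5]=[CH2:1])=[CH2:3].FC[CH:4]=[O:2]>>CO[C:8]1=[CH:5][CH2:1][C@@H:4](CF)[O:2][CH2:3]1`. Four paths start from this pair, and two bonds form on each. On the para paths the new bonds are C1-C4 and C3-O2; on the meta paths they are C3-C4 and C1-O2. Whichever way the atoms pair, C5-C8 rises to a double bond, and C1-C5, C8-C3 and C4-O2 each drop to a single bond. The reacting atoms form a ring of six atoms at every transition state. Each pairing comes in an endo and an exo form; their products are drawn as mirror images, but the configuration drawn at C4 is arbitrary, since each path gives both enantiomers. The exo para path leads to `COC1=CC[C@@H](CF)OC1`, the endo meta path to `COC1=CCO[C@H](CF)C1`, the exo meta path to `COC1=CCO[C@@H](CF)C1` and the endo para path to `COC1=CC[C@H](CF)OC1`.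

The forecaster reasoned that the methoxy lone pair would push electron density through C8-C3 and make C3 the most nucleophilic diene terminus. It thought that C1 would be comparatively poor and that C4 would be the electrophilic end of the carbonyl group. The forecaster judged that C3 bonding to C4 with O2 closing on C1 would be the best match. It expected both para barriers to lie clearly above both meta ones. It reasoned that the fluoromethyl group would gain nothing in the endo form and would only come closer to the diene. The forecaster expected the exo form to be slightly lower in each pair. The forecaster expected that the barriers would rise from the exo meta path through the endo meta and exo para paths to the endo para path.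

Unless something else is named, barriers are counted from the separated molecules and given in electronic energy, in the gas phase, at ωB97M-V/def2-TZVP//B3LYP-D3(BJ)/def2-SVP. The blind forecast that the barriers would rise in the order the exo meta path, the endo meta path, the exo para path and the endo para path does not hold: in rising order of the barrier in electronic energy above the separated molecules at ωB97M-V/def2-TZVP//B3LYP-D3(BJ)/def2-SVP in the gas phase: the endo meta path, 18.2 kcal/mol; the exo meta path, 20.5 kcal/mol; the endo para path, 27.1 kcal/mol; the exo para path, 28.7 kcal/mol.

What do the two new bonds look like at each saddle point? By bond order is meant the Wiberg bond order in the IAO basis, by charge the IAO charge, at B3LYP-D3(BJ)/def2-SVP. Across the series, the transition state is central in all four paths. The exo para structure comes with C1-C4 at 1.98 Å and C3-O2 at 2.09 Å at the transition state of the exo para path, and C1-C4 is further along than C3-O2 at the transition state of the exo para path. The optimised endo meta structure has C3-C4 at 1.91 Å and C1-O2 at 2.21 Å at the transition state of the endo meta path, and at the transition state of the endo meta path, C1-O2 is less advanced than C3-C4. The exo meta structure has C3-C4 at 1.86 Å and C1-O2 at 2.30 Å at the transition state of the exo meta path, and at the transition state of the exo meta path, C1-O2 is less advanced than C3-C4. The endo para structure, finally, has C1-C4 at 1.95 Å and C3-O2 at 2.11 Å at the transition state of the endo para path, and C1-C4 is further along than C3-O2 at the transition state of the endo para path.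

Now the energies, pair by pair. Within the meta pair, the endo meta path is favoured over the exo meta path, of the paths computed. In the calculation, the barrier in electronic energy above the separated molecules at ωB97M-V/def2-TZVP//B3LYP-D3(BJ)/def2-SVP in the gas phase of the endo meta path lies 2.3 kcal/mol below that of the exo meta path. Between the two endo paths, the barrier in electronic energy above the separated molecules at ωB97M-V/def2-TZVP//B3LYP-D3(BJ)/def2-SVP in the gas phase of the endo meta path lies 8.9 kcal/mol below that of the endo para path. Set against the exo para path, the barrier in electronic energy above the separated molecules at ωB97M-V/def2-TZVP//B3LYP-D3(BJ)/def2-SVP in the gas phase of the endo meta path lies 10.5 kcal/mol below that of the exo para path. For the products, in rising order of the reaction energy in electronic energy between the separate, relaxed molecules of the two sides at ωB97M-V/def2-TZVP//B3LYP-D3(BJ)/def2-SVP in the gas phase: the endo meta path, -30.4 kcal/mol, and the exo meta path, -30.4 kcal/mol, and the endo para path, -29.5 kcal/mol, and the exo para path, -29.5 kcal/mol, about the same.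

The charges at the saddle points remain. On the exo meta path the diene termini appear as C3 with a charge of -0.34 e at the transition state of the exo meta path and C1 with a charge of -0.15 e. The exo para path has C1 with a charge of -0.27 e at the transition state of the exo para path and C3 with a charge of -0.20 e. At the oxygen of the former carbonyl group, in rising order of the charge on O2 at the transition state: the exo meta path, -0.53 e, and the endo meta path, -0.51 e, about the same; the endo para path, -0.46 e, and the exo para path, -0.46 e, about the same.

How does the barrier go with the charge on O2 at the transition state?

Among the four paths, in every pair that differs in both, the lower barrier in electronic energy above the separated molecules at ωB97M-V/def2-TZVP//B3LYP-D3(BJ)/def2-SVP in the gas phase goes with the more negative charge on O2 at the transition state; in two further pairs the barrier differs though that charge does not.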